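Let us put the step on the board: `CO[C:2]([O:4][CH2:5][C:8](CC#N)=[CH2:7])=[S:1]>>CO[C:2](=[O:4])[S:1][CH2:7][C:8](CC#N)=[CH2:5]`. We start at C2, which carries a methoxy group, a double bond to S1 and a single bond to O4. O4 is bonded to the methylene carbon C5, C5 is joined to C8, and C8 holds a double bond to the methylene end C7. C5 and C7 each carry two hydrogens. C8 also bears a cyanomethyl group, whose methylene carbon separates the cyano group from C8.

The step drawn here, read from left to right, is a concerted [3,3] rearrangement of an O-allylic thiono compound to the S-allylic thiolo compound.

Now we compare the two sides of the arrow. S1-C7 forms and O4-C5 breaks. C2-O4 rises to a double bond, and S1-C2 drops to a single bond. At the other end of the chain, C5-C8 rises to a double bond, and C8-C7 drops to a single bond. That leaves us with several open questions. How long are the forming and breaking bonds at the saddle point? Which of the two has come further? Where does the charge go? How high is the climb, and where does the step end?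

Let us take the saddle point. There the reacting atoms form a ring of six atoms, in a chair. The optimised structure has S1-C7 at 2.61 Å and O4-C5 at 1.83 Å at the transition state. For scale, the two ends of the path offer an O4-C5 distance of 1.43 Å at the reactant end of the path and an S1-C7 distance of 1.84 Å at the product end of the path.

To say how far each bond has come, we need a measure: the charges are IAO charges and the bond orders are of Wiberg's kind, in the IAO basis, at B3LYP-D3(BJ)/def2-SVP. S1-C7 stands at 29% of its change in bond order at the transition state, and O4-C5 stands at 48% of its change in bond order. O4-C5 is further along than S1-C7 at the transition state. Around the ring, the saddle point has C2-O4 with a bond order of 1.37 at the transition state and S1-C2 with a bond order of 1.37. On the carbon side of the ring we find C5-C8 with a bond order of 1.29 and C8-C7 with a bond order of 1.57.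

Where between reactant and product does this put us? On average the two forming and breaking bonds stand at 38% of their change in bond order, and this is an early transition state. The path has a single stage. What moves as the system crosses? The saddle point has a single imaginary frequency of 476i cm-1, and of the stretching of the two forming and breaking bonds in the imaginary mode, O4-C5 makes up 84%.

Which atoms change their charge as O4 and C5 move apart? O4 carries a charge of -0.32 e on O4 at the reactant end of the path and then a charge of -0.41 e on O4 at the transition state. At the other end of the ring, C7 carries a charge of -0.29 e on C7 at the reactant end of the path and then a charge of -0.19 e on C7 at the transition state.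

Now the height. Unless something else is named, an energy here is a free energy (low modes after Grimme, 1 M) at ωB97M-V/def2-TZVP on geometries from B3LYP-D3(BJ)/def2-SVP in the gas phase, and a barrier is counted from the reactant at its lowest located minimum. The climb comes out as a 31.3 kcal/mol barrier above the reactant at its lowest located minimum, in free energy (low modes after Grimme, 1 M) at ωB97M-V/def2-TZVP//B3LYP-D3(BJ)/def2-SVP in the gas phase. And where does the step end? The calculation closes it with a -17.6 kcal/mol reaction energy between the reactant and the product, each at its lowest located minimum, in free energy (low modes after Grimme, 1 M) at ωB97M-V/def2-TZVP//B3LYP-D3(BJ)/def2-SVP in the gas phase.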